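`[RhH:3]<-1(<-[C-]#[O+])(<-[P](c2ccccc2)(C)C)(<-[C-:5]#[O+])<-[CH2:2]=[CH:1]1[C@H](C)[C@@H](O)[C@@H]1[C@@]2(O)[C@@H](CC1)CC(C2=C)=O`

Our organic partner is a terminal alkene, C1 and C2, held side-on on Rh3, and C1 carries a methyl-bearing carbon, then a hydroxyl-bearing carbon, then a fused bicyclic unit with a tertiary hydroxyl, a ketone and an exocyclic methylene. We put the whole step on the board: `[RhH:3]<-1(<-[C-]#[O+])(<-[P](c2ccccc2)(C)C)(<-[C-:5]#[O+])<-[CH2:2]=[CH:1]1[C@H](C)[C@@H](O)[C@@H]1[C@@]2(O)[C@@H](CC1)CC(C2=C)=O>>[Rh:3](<-[C-:5]#[O+])(<-[C-]#[O+])([C@@H:1]([CH3:2])[C@H](C)[C@H]([C@@H]1[C@]2(O)C(=C)C(=O)C[C@@H]2CC1)O)<-[P](c1ccccc1)(C)C` An arrow shows a ligand atom that lends electrons to the metal, and arrows from neighbouring carbons stand together for one side-on hold. In the starting complex Rh3 bears dimethylphenylphosphine and two carbon monoxide ligands. In kind, the step is an insertion of an alkene into a rhodium-hydrogen bond that gives the branched alkyl. As drawn, C2-H3 forms, and Rh3-H3 and Rh3-C2 break. The alkene starts turned across the bond from Rh3 to H3 and must line up on the way. The origin of the energies and structures is the neural network potential OrbMol v2.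

The forecaster saw the drawing, the type of step and a note on the start, and no number. It read a crowded metal centre whose alkene lay with its axis away from the bond between Rh3 and H3, and it judged that the twist and the shuffle of ligands before H3 could reach C2 would add to the cost of an otherwise easy hydride shift. It also counted the electrons the metal pushed into the alkene, which competed with the carbonyls and had to be given up, while it held hydrogen migration itself to be facile, the spherical hydrogen orbital bonding in many directions at once. It then weighed the branched path, where the metal landed on C1 beside a methyl-bearing carbon, a hydroxyl-bearing centre and the large bicyclic unit, and it supposed that contact with the phosphine and carbonyls would lift the saddle somewhat above a linear path, with a hydroxyl hydrogen bond and a contact from the new C2-H3 bond to the metal giving a little back. For the product, a square-planar secondary alkyl, it set the lost hold on the alkene against the new carbon-hydrogen and metal-alkyl bonds, and because the crowded alkyl sat weakly on the metal it called the step slightly uphill. Finally it placed the saddle early for the hydrogen, with Rh3-H3 stretched only modestly and C2-H3 still long.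

Now we turn to the calculation: where does the hydrogen sit on its way across? Rh3-H3 runs from 1.56 Å in the first minimum to 1.63 Å at the saddle point. The forecast of 1.64 Å for Rh3-H3 at the saddle turned out 0.01 Å too long. C2-H3 goes from 1.61 Å at the saddle to 1.09 Å in the second minimum. The guess for C2-H3 at the saddle point, 1.70 Å, lay 0.09 Å too long. What do the metal and the alkene carbons do meanwhile? Rh3-C2 is 2.25 Å at the transition state, and Rh3-C1 comes to 2.14 Å at the saddle point. C1-C2 is 1.39 Å in the first minimum, 1.43 Å at the saddle point and 1.53 Å in the second minimum. The angle C1-Rh3-H3 is 78° at the saddle point, and the angle Rh3-H3-C2 is 88° at the transition state. In the first minimum Rh3-C5 is 1.93 Å, at the transition state 1.90 Å. OrbMol v2 approximates ωB97M-V/def2-TZVPD, and a small network taught at that level on similar steps corrected its electronic energies. What does this passage cost us on the board? Values are gas-phase electronic energy, counted from the starting form. The calculation returns a climb of 15.0 kcal/mol to the saddle point. One starting conformer underlies the barrier. The guess for the barrier, 13.0 kcal/mol, lay 2.0 kcal/mol too low. The second minimum sits 2.2 kcal/mol below the first, and that leaves a return barrier of 17.2 kcal/mol. The guess for the end minus the start, 3.0 kcal/mol, proved 5.2 kcal/mol too high. The electronic energies hold no zero-point energy, while a hydrogen moves in this step. Forms with the ligands rearranged were not computed. Only this step of the cycle was calculated.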